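`[N-:9]=[N+:7]=[O:5].CC(=O)[C:4](C)=[CH2:1]`

Two bonds have to be made: O5-C1 and N9-C4. C1-C4 drops to a single bond, and O5-N7 drops to a single bond as well. The reaction as drawn is `[N-:9]=[N+:7]=[O:5].CC(=O)[C:4](C)=[CH2:1]>>CC(=O)[C@@:4]1(C)[N:9]=[N:7][O:5][CH2:1]1`.

As drawn, from left to right, this step is a 1,3-dipolar cycloaddition of nitrous oxide to an alkene.

On the left stands a chain of three atoms, N9, N7 and O5, with a formal negative charge on N9 and a formal positive charge on N7. N7 is the middle atom, and N9 and O5 are the two ends of the chain. The second partner carries its double bond between C1 and C4. C1 is a methylene end with two hydrogens, while C4 bears a methyl group and an acetyl group.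

On the right, O5 is joined to C1 and N9 to C4, and C1 and C4 remain joined to each other. N7 stands between O5 and N9, so a ring of five atoms closes: C1, C4, N9, N7 and O5. N9-N7 is drawn as a double bond on both sides of the arrow. C4 now has four different neighbours: C1, N9, the methyl group and the acetyl group. In the computed transition state the reacting atoms form a ring of five atoms, and the carbonyl group on C4 is s-cis, with its oxygen on the same side of its bond to C4 as the double bond C1-C4.

Now the path, from the reactant end. Bond orders are Wiberg bond orders in the IAO basis and charges are IAO charges. Unless something else is named, barriers are counted from the complex of the two partners and given in electronic energy, in the gas phase, at B3LYP-D3(BJ)/def2-SVP. The atoms to look at are O5 and C1, and N9 and C4: at 4% of the stretch of the path in which the bonds change, the electronic energy at B3LYP-D3(BJ)/def2-SVP in the gas phase is 13.7 kcal/mol above the complex of the two partners, with O5-C1 at 2.38 Å (bond order 0.07), N9-C4 at 2.49 Å (0.05).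

Where does the transition state lie? The transition state comes at 46% of the stretch of the path in which the bonds change.

How far have the two forming bonds changed at that point? At the transition state the two forming bonds stand, on average, at 41% of their change in bond order; under 40% counts as early and over 60% as late, so it is central; the per cent of the stretch measures something else, the place on the way.

How high is the transition state? The calculation gives a 26.9 kcal/mol barrier at B3LYP-D3(BJ)/def2-SVP in the gas phase, in electronic energy, above the complex of the two partners. Beside it stands a 30.8 kcal/mol barrier at ωB97M-V/def2-TZVP//B3LYP-D3(BJ)/def2-SVP in the gas phase, in electronic energy, above the complex of the two partners. The path runs in one stage.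

Beyond the transition state, O5-C1 and N9-C4 are again the bonds to look at. At 98% of the stretch of the path in which the bonds change, the electronic energy at B3LYP-D3(BJ)/def2-SVP in the gas phase is 1.8 kcal/mol above the complex of the two partners, with O5-C1 at 1.49 Å (bond order 0.89), N9-C4 at 1.59 Å (0.88).

The path goes on beyond the point at 98% of that stretch: the energy there is still 3.5 kcal/mol above the minimum at the product end of the path. In the calculation the step has a -1.7 kcal/mol reaction energy at B3LYP-D3(BJ)/def2-SVP in the gas phase, in electronic energy, between the minima at the two ends of the path.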